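`C[CH2:5][OH:8].CC(C)[N:9]=[CH2:2]`

The bonds to be made, H5-C2 and H8-N9, and the bonds to be broken, H5-C5 and O8-H8, belong to the reaction `C[CH2:5][OH:8].CC(C)[N:9]=[CH2:2]>>C[CH:5]=[O:8].CC(C)[NH:9][CH3:2]`. As drawn, from left to right, this step is an uncatalysed transfer of two hydrogens from an alcohol to an imine. The alcohol is ethanol, `C[CH2:5][OH:8]`, in which C5 carries a methyl group, O8 and two hydrogens, H5 among them, and O8 carries H8. The imine, `[CH2:2]=[N:9]C(C)C`, has a methylene end, C2, joined by a double bond to N9, and N9 bears an isopropyl group. The two hydrogens that change partners stand on adjacent atoms, C5 and O8, and end on adjacent atoms, C2 and N9. C5-O8 rises to a double bond, which gives acetaldehyde, `C[CH:5]=[O:8]`. C2-N9 drops to a single bond, which gives the amine `[CH3:2][NH:9]C(C)C`, where C2 is a methyl carbon holding the former H5 and N9 holds the former H8. A solvent model enters by single points alone, on the geometries optimised in the gas phase; one level serves throughout, B3LYP-D3(BJ)/def2-SVP, and the energies are electronic; a barrier is counted from the separated molecules. This step's barrier is 17.3 kcal/mol in the gas phase and 18.2 kcal/mol in a conductor-like polarizable continuum model of toluene; the shift with the change of medium is +0.9 kcal/mol. Across the 167 steps counted in this class, the barrier shifts by a median of +0.8 kcal/mol, in eight of ten steps by +0.4 kcal/mol to +1.1 kcal/mol; this step, itself counted, lies within that span. When a further step of the class is taken up, the barrier in the conductor-like model of toluene is estimated as the one in the gas phase plus 0.8 kcal/mol; the margin on that is 0.4 kcal/mol, the span's greatest distance from the median; the margin takes up the spread of the shift: how near a continuum model comes to a real solvent is another matter. This step's barrier by the rule is 17.3 kcal/mol plus 0.8 kcal/mol, which is 18.1 kcal/mol; the barrier computed in the conductor-like model of toluene is 18.2 kcal/mol; the gap, 0.1 kcal/mol, lies inside the margin; had nothing been added, 0.9 kcal/mol would lie between the two. On the same geometries the more reliable ωB97M-V/def2-TZVP gives this step a gas-phase barrier of 28.7 kcal/mol.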